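Start with what the drawing shows. `C[N:4]1C[CH:2](O)C1` is a four-membered ring holding one nitrogen, N4, which carries a methyl group. Across the ring from N4 sits C2, and C2 bears a hydroxyl group and the hydrogen H2. A methylene group stands on either side, linking N4 to C2 both ways round.

In the step `C[N:4]1C[CH:2](O)C1>>C[NH+:4]1C[C-:2](O)C1`, H2 changes its place. C2-H2 breaks and N4-H2 forms. The ring atoms stay bonded as they were, and so do the methyl and hydroxyl groups. The product `C[NH+:4]1C[C-:2](O)C1` is drawn with a positive formal charge on N4, which now has four bonds, and a negative formal charge on C2, which keeps three. The molecule as a whole stays neutral, with two opposite charges in one small ring.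

For a chemist at the drawing board the open points are plain. How high is the barrier for handing H2 across the ring? How much energy does the charge-separated product cost against the neutral amino alcohol? And how far does the answer depend on the level chosen?

A word on conventions before any energy: what follows is electronic energy at B3LYP-D3(BJ)/def2-SVP in the gas phase wherever nothing else is named, with each barrier counted from the minimum at the reactant end of the path. The saddle point and the minima on both sides of it were optimised at B3LYP-D3(BJ)/def2-SVP; the other levels are single points on those structures.

For the transfer of H2, on the geometries optimised at B3LYP-D3(BJ)/def2-SVP, the saddle point's and those of the minima on both sides, the barrier in electronic energy above the minimum at the reactant end of the path in the gas phase comes to 80.9 kcal/mol at B3LYP-D3(BJ)/def2-SVP, 81.2 kcal/mol at B3LYP/def2-SVP and 80.3 kcal/mol at M06-2X/def2-TZVP. As for the product, the geometry's own level yields a reaction energy in electronic energy between the minima at the two ends of the path at B3LYP-D3(BJ)/def2-SVP in the gas phase that comes to 72.6 kcal/mol.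

Now the same method with its dispersion term left out. Here the calculation finds a reaction energy in electronic energy between the minima at the two ends of the path at B3LYP/def2-SVP//B3LYP-D3(BJ)/def2-SVP in the gas phase that comes to 73.2 kcal/mol. On the barrier, at B3LYP-D3(BJ)/def2-SVP, in electronic energy, the D3(BJ) dispersion term moves the barrier, counted from the minimum at the reactant end of the path, by 0.2 kcal/mol, which counts as about the same.

Next comes M06-2X/def2-TZVP. For the product side this gives a reaction energy in electronic energy between the minima at the two ends of the path at M06-2X/def2-TZVP//B3LYP-D3(BJ)/def2-SVP in the gas phase that comes to 69.7 kcal/mol. For the barrier, set against B3LYP-D3(BJ)/def2-SVP, M06-2X/def2-TZVP//B3LYP-D3(BJ)/def2-SVP moves the barrier, counted from the minimum at the reactant end of the path, by 0.6 kcal/mol, which counts as about the same, both in electronic energy in the gas phase.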